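What does a single bromine atom change when it stands on a carbon that has to bond to oxygen? The reaction as drawn is `Br/[CH:4]=[CH:5]/[CH:8]=[CH2:7].Fc1ccc(C[CH:2]=[O:9])cc1>>Fc1ccc(C[C@H:2]2[CH2:7][CH:8]=[CH:5][C@H:4](Br)[O:9]2)cc1`. Its counterpart uses `[CH2:7]=[CH:8][CH:5]=[CH2:4]` with the same aldehyde, `[O:9]=[CH:2]Cc1ccc(F)cc1`, and nothing else differs. Two bonds form: C7-C2 joins one end of the diene to the aldehyde carbon, and C4-O9 joins the other end to the aldehyde oxygen. The ring closed in the product has six atoms: C2, C7, C8, C5, C4 and O9. As drawn, C2-O9 drops to a single bond, C7-C8 and C5-C4 drop to single bonds, and C8-C5 rises to a double bond. The group that varies sits on C4, an atom that gains a bond: bromo in one member, hydrogen in the other.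

What has to be known? Does the barrier respond at all, and in which direction? Does the bond at the substituted carbon respond? Does the bond at the opposite end of the diene respond? Where does the step finish in each case?

The barrier comes before everything else, and its terms need fixing: energies are given in electronic energy at ωB97M-V/def2-TZVP//B3LYP-D3(BJ)/def2-SVP in the gas phase and a barrier is counted from the separated molecules, unless something else is named. In the calculation, from the hydrogen member to the bromo member the barrier in electronic energy above the separated molecules at ωB97M-V/def2-TZVP//B3LYP-D3(BJ)/def2-SVP in the gas phase goes down by 1.6 kcal/mol, from 25.0 kcal/mol to 23.4 kcal/mol.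

Can one pair of barriers say where the bromine acts? For that, each transition state has to be examined bond by bond, and bond orders are Wiberg bond orders in the IAO basis, at B3LYP-D3(BJ)/def2-SVP.

The bromine stands on C4. The bond to ask about next is C4-O9, and its partner has to be read beside it. The optimised structures have 2.05 Å for C7-C2 and 2.04 Å for C4-O9 at the transition state of the hydrogen member, and 2.00 Å for C7-C2 and 2.07 Å for C4-O9 at the transition state of the bromo member. Set side by side, the two members are about the same in the C4-O9 distance and the mean share of their change in bond order that the two forming bonds have made, all at the transition state.

What, then, of C7-C2, at the end of the diene that carries no bromine? C7-C2 at the transition state of the bromo member, 2.00 Å, is shorter than that bond at the transition state of the hydrogen member, 2.05 Å. Within the bromo member, which of the two new bonds has come further? C7-C2 is further along than C4-O9 at the transition state of the bromo member. How evenly do the two bonds form in each member? The synchronicity at the transition state of the hydrogen member, 0.87, is larger than that at the transition state of the bromo member, 0.76.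

Where on the path does the saddle point stand? Here, the transition state is central in both members. And where does the step finish? The reaction energy in electronic energy between the separate, relaxed molecules of the two sides at ωB97M-V/def2-TZVP//B3LYP-D3(BJ)/def2-SVP in the gas phase for the hydrogen member, -28.2 kcal/mol, is higher than that for the bromo member, -34.4 kcal/mol.

One check remains for a sceptic: does the comparison of barriers hang on the method used? The barrier in electronic energy above the separated molecules at B3LYP-D3(BJ)/def2-SVP in the gas phase for the hydrogen member, 18.7 kcal/mol, is higher than that for the bromo member, 17.5 kcal/mol.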